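Two bonds form in `[CH:9]#[N+:8][CH2-:3].CC(=O)OC[C:2]1=[CH:7]CCC1>>CC(=O)OC[C@@:2]12CCC[C@@H:7]1[CH2:3][N:8]=[CH:9]2`: C9-C2 and C3-C7. Nothing breaks as drawn, the C2-C7 double bond drops to a single bond, and the N8-C9 triple bond drops to a double bond. The product carries a second five-membered ring beside the one already present in the alkene. The step drawn here, read from left to right, is a 1,3-dipolar cycloaddition of a nitrile ylide to an alkene.

What has to be known before anyone quotes a barrier for this step? Which kind of energy is meant, and from where is it counted? How far apart do the answers lie?

Each number needs its terms stated, and here energies are given in electronic energy at ωB97M-V/def2-TZVP//B3LYP-D3(BJ)/def2-SVP in the gas phase and a barrier is counted from the separated molecules, unless something else is named. For the bare saddle point the calculation finds a 7.8 kcal/mol barrier in electronic energy above the separated molecules at ωB97M-V/def2-TZVP//B3LYP-D3(BJ)/def2-SVP in the gas phase. Do the vibrations change that? With zero-point energy the figure is a 9.2 kcal/mol barrier in electronic energy with zero-point energy above the separated molecules at ωB97M-V/def2-TZVP//B3LYP-D3(BJ)/def2-SVP in the gas phase. And the thermal terms? The enthalpy count comes to an 8.5 kcal/mol barrier in enthalpy above the separated molecules at ωB97M-V/def2-TZVP//B3LYP-D3(BJ)/def2-SVP in the gas phase. Going from electronic energy to enthalpy at B3LYP-D3(BJ)/def2-SVP in the gas phase moves the barrier, counted from the separated molecules, by 0.7 kcal/mol: the two values count as about the same.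

Next comes free energy, where the calculation places a 21.6 kcal/mol barrier in free energy (harmonic, 1 atm) above the separated molecules at ωB97M-V/def2-TZVP//B3LYP-D3(BJ)/def2-SVP in the gas phase on this step. Going from electronic energy to free energy (harmonic, 1 atm) at B3LYP-D3(BJ)/def2-SVP in the gas phase raises the barrier, counted from the separated molecules, by 13.8 kcal/mol.

The treatment of low modes after Grimme gives each vibration an entropy between that of a harmonic oscillator and that of a free rotor, and the softer the vibration, the closer to the rotor, while zero-point energy and enthalpy stay harmonic. With that treatment the step shows a 21.9 kcal/mol barrier in free energy (low modes after Grimme, 1 atm) above the separated molecules at ωB97M-V/def2-TZVP//B3LYP-D3(BJ)/def2-SVP in the gas phase. Does the standard state count as well? Change it and the harmonic treatment has a 19.7 kcal/mol barrier in free energy (harmonic, 1 M) above the separated molecules at ωB97M-V/def2-TZVP//B3LYP-D3(BJ)/def2-SVP in the gas phase, the treatment after Grimme a 20.0 kcal/mol barrier in free energy (low modes after Grimme, 1 M) above the separated molecules at ωB97M-V/def2-TZVP//B3LYP-D3(BJ)/def2-SVP in the gas phase.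

All of these count from the separated molecules. Is that the only place the partners can start from? They also form a complex, and from that minimum the calculation has a 13.3 kcal/mol barrier in electronic energy above the complex of the two partners at ωB97M-V/def2-TZVP//B3LYP-D3(BJ)/def2-SVP in the gas phase. In free energy the same start brings a 17.5 kcal/mol barrier in free energy (harmonic, 1 atm) above the complex of the two partners at ωB97M-V/def2-TZVP//B3LYP-D3(BJ)/def2-SVP in the gas phase. How far apart do the two zeros lie? Counted from the complex of the two partners the barrier in electronic energy at B3LYP-D3(BJ)/def2-SVP in the gas phase is 7.3 kcal/mol higher than counted from the separated molecules. The depth of the complex is no sharp number here: in a double-zeta basis close partners borrow each other's basis functions, and that lowers both the complex and the transition state by a few kcal/mol against the separated molecules.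

Where does the step lead? The path shows a reaction energy that comes to -64.6 kcal/mol in electronic energy between the minima at the two ends of the path at B3LYP-D3(BJ)/def2-SVP in the gas phase. The step has a reaction energy that comes to -72.6 kcal/mol in electronic energy between the minima at the two ends of the path at ωB97M-V/def2-TZVP//B3LYP-D3(BJ)/def2-SVP in the gas phase.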